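`CC[C:2](C)=[N+:5]=[N-:4].CCC[C:7]#[C:1]C`

Two bonds have to be made, C2-C1 and N4-C7, and the drawing asks for none to break outright: `CC[C:2](C)=[N+:5]=[N-:4].CCC[C:7]#[C:1]C>>CCC[C:7]1=[C:1](C)[C@@:2](C)(CC)[N:5]=[N:4]1`. Take nothing on trust and read the atoms off one by one. C2 carries a methyl group and an ethyl group and is doubly bonded to N5, which bears the positive formal charge. N4 stands at the end of that chain and bears the negative formal charge. C1 and C7 are joined by a triple bond; C1 carries a methyl group and C7 a propyl group, and neither of the two has a hydrogen on it. Each new bond joins one end of the chain C2, N5, N4 to one end of the triple bond. C2-N5 drops to a single bond. C1-C7, triple on the left, stands as a double bond on the right. N5 and N4 are drawn doubly bonded on both sides, and the formal charges are gone from the right side. The right side, `CCC[C:7]1=[C:1](C)[C@@:2](C)(CC)[N:5]=[N:4]1`, has a ring of five atoms: C2, C1, C7, N4 and N5.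

As drawn, from left to right, this step is a 1,3-dipolar cycloaddition of a diazo compound to an alkyne.

Energies and distances lie beyond any drawing, and a sceptic asks for them. The terms of every number come next: unless the sentence names something else, read every energy as electronic energy at B3LYP-D3(BJ)/def2-SVP in the gas phase and every barrier as measured from the complex of the two partners. Here by bond order is meant the Wiberg bond order in the IAO basis.

Watch C2 and C1, the pair that has to bond, and N4 and C7, the other pair. How far apart do they stand on the way up? 26% of the way along the stretch of the path in which the bonds change, the electronic energy at B3LYP-D3(BJ)/def2-SVP in the gas phase lies 16.9 kcal/mol above the complex of the two partners; C2-C1 measures 2.39 Å (bond order 0.20), N4-C7 measures 2.36 Å (0.19).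

Where does the transition state lie? The transition state comes at 32% of the stretch of the path in which the bonds change.

How high does it stand? The calculation gives a barrier of 17.4 kcal/mol at B3LYP-D3(BJ)/def2-SVP in the gas phase, in electronic energy, above the complex of the two partners. Beside it stands a barrier of 18.9 kcal/mol at ωB97M-V/def2-TZVP//B3LYP-D3(BJ)/def2-SVP in the gas phase, in electronic energy, above the complex of the two partners.

Now the bonds themselves: how far have the two forming bonds come at the transition state? The two forming bonds have made 25% of their change in bond order at the transition state, on average: by that measure (under 40% early, over 60% late) it is early; where it lies on the way, in per cent of the stretch, is another measure. Along the path the bonds change in one stage.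

C2-C1 and N4-C7 deserve a second look past the transition state: what do their lengths and bond orders come to at a point beyond it? 96% of the way along the stretch of the path in which the bonds change, the electronic energy at B3LYP-D3(BJ)/def2-SVP in the gas phase lies 33.2 kcal/mol below the complex of the two partners; C2-C1 measures 1.61 Å (bond order 0.94), N4-C7 measures 1.57 Å (0.97).

The point at 96% of that stretch is not the path's end: its energy stands 17.3 kcal/mol above the minimum at the product end of the path. The step has a reaction energy of -50.5 kcal/mol at B3LYP-D3(BJ)/def2-SVP in the gas phase, in electronic energy, between the minima at the two ends of the path.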